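`C[C@:4]1(F)[CH:5]=[CH:2][O:8]1`

We begin with the bonds: O8-C4 breaks, O8-C2 rises to a double bond, C5-C4 rises to a double bond, and C2-C5 drops to a single bond. Let us write the whole step on the board: `C[C@:4]1(F)[CH:5]=[CH:2][O:8]1>>C/[C:4](F)=[CH:5]/[CH:2]=[O:8]`. The reactant, `C[C@:4]1(F)[CH:5]=[CH:2][O:8]1`, is a four-membered ring of one oxygen and three carbons. Going around it we read O8, C2, C5, C4 and back to O8. C4 carries the fluorine and the methyl group, and both stay on that carbon when the ring opens. O8 ends up as the carbonyl oxygen on C2.

The fork lies at the new double bond between C5 and C4. The bond changes are the same on both paths, and the reactant is the same too. The paths go by the name of the alkene that each one ends in. The Z-alkene path ends in `C/[C:4](F)=[CH:5]/[CH:2]=[O:8]`, the E-alkene path in `C/[C:4](F)=[CH:5]\[CH:2]=[O:8]`. In `C/[C:4](F)=[CH:5]/[CH:2]=[O:8]` the fluorine and C2 stand on the same side of the new double bond, and in `C/C(F)=C\C=O` they stand on opposite sides.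

We need a measure for the opening of the ring, and by bond order is meant the Wiberg bond order in the IAO basis, by charge the IAO charge, at B3LYP-D3(BJ)/def2-SVP. Now the questions for the board. How far has O8-C4 gone at each transition state? How high is each barrier? What do the charges on the ring atoms look like at the two saddle points? And what do the two products come to?

We walk along the Z-alkene path to its saddle point: O8-C4 has covered 60% of the way to its product bond order at the Z-alkene transition state. Now the same bond on the other path: O8-C4 has covered 55% of the way to its product bond order at the E-alkene transition state. Where do the two saddle points stand along their paths? The transition state is central in both paths.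

Next come the heights, and before we write any of them down we fix the convention: what follows is electronic energy at ωB97M-V/def2-TZVP on geometries from B3LYP-D3(BJ)/def2-SVP in the gas phase wherever nothing else is named, with each barrier counted from the reactant at its lowest located minimum. We set the two barriers side by side: from the E-alkene path to the Z-alkene path the barrier in electronic energy above the reactant at its lowest located minimum at ωB97M-V/def2-TZVP//B3LYP-D3(BJ)/def2-SVP in the gas phase goes up by 6.1 kcal/mol, from 23.0 kcal/mol to 29.1 kcal/mol. For the fork on the board, the E-alkene path is favoured over the Z-alkene path, of the paths computed.

Now the charges at the two saddle points. We look at O8 and C4, the two atoms of the bond that breaks. For these atoms, the two paths are about the same in the charge on O8 and the charge on C4, all at the transition state.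

Then the ends of the paths. The two products hold the same atoms and the same bonds as drawn, and they differ in the arrangement at the C5-C4 double bond. What do their energies come to, counted from the ring? Here the reaction energy in electronic energy between the separate, relaxed molecules of the two sides at ωB97M-V/def2-TZVP//B3LYP-D3(BJ)/def2-SVP in the gas phase on the E-alkene path, -21.9 kcal/mol, and that on the Z-alkene path, -22.0 kcal/mol, are about the same.

One last look, with the energies from the method that gave us the geometries: the barrier in electronic energy above the reactant at its lowest located minimum at B3LYP-D3(BJ)/def2-SVP in the gas phase on the Z-alkene path, 25.4 kcal/mol, is higher than that on the E-alkene path, 19.7 kcal/mol.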